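The question is which bonds have to be made and broken in `[H]/N=[C:9]1\[C:6](=O)[NH:4][CH:2]1O>>[H]/[N:4]=[CH:2]/O.N=[C:9]=[C:6]=O`, and what barrier the calculation gives for that step. A class means here the same pattern of bonds that form, break or change their order, between the same elements; its members are steps of two public data sets, computed anew. C2-C9 and N4-C6 have to break, and no bond forms between two atoms that are unbonded in the reactant. C6-C9 rises to a double bond, and C2-N4 rises to a double bond as well. The two bonds that break share no atom: they stand opposite each other in the ring.

The reactant `[H]/N=[C:9]1\[C:6](=O)[NH:4][CH:2]1O` is a single molecule built on a four-membered ring of C2, N4, C6 and C9, and that ring holds an amide link between N4 and C6. C2 is bonded to C9 and N4 and bears a hydroxyl group and one hydrogen. N4 is bonded to C2 and C6 and bears one hydrogen. C6 is bonded to N4 and C9 and bears the carbonyl oxygen. C9 is bonded to C2 and C6 and bears an exocyclic double bond to an imine nitrogen, which carries one hydrogen.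

At the saddle point, the reacting atoms C2, N4, C6 and C9 form a ring of four atoms.

The ring opens into two molecules. In `[H]/[N:4]=[CH:2]/O`, N4 and C2 are now doubly bonded, N4 bears its hydrogen, and C2 bears its hydroxyl group and hydrogen. In `N=[C:9]=[C:6]=O`, an open chain, C9 now has double bonds to the imine nitrogen and to C6, and C6 has a second double bond to the carbonyl oxygen. No hydrogen changes its atom in this step.

Counted from the minimum at the reactant end of the path: electronic energies, gas phase, geometries from B3LYP-D3(BJ)/def2-SVP throughout. Between M06-2X/def2-TZVP and ωB97M-V/def2-TZVP this step's barrier moves by +0.9 kcal/mol: from 67.2 kcal/mol to 68.1 kcal/mol. Its class, 85 steps computed alike, has a median of +0.6 kcal/mol for that change, with eight of ten from -0.3 kcal/mol to +1.7 kcal/mol: this step lies inside that span. For a next step of this class computed alike: add the class's median to the barrier at M06-2X/def2-TZVP and allow for 1.1 kcal/mol: in eight of ten or more of these steps the sum lay that near the barrier at ωB97M-V/def2-TZVP. On this step itself 67.2 kcal/mol with the median added gives 67.8 kcal/mol, 0.3 kcal/mol from the 68.1 kcal/mol at ωB97M-V/def2-TZVP: within that allowance; without the median added the miss is 0.9 kcal/mol; this step is itself among the 85 steps counted.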